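The bonds to make and break, by their atom labels, stand in this drawing: `[C-:1]#[O+:2].O=[CH:5][NH:8]O>>O=[CH:5][C:1](=[O:2])[NH:8]O`. The steps of one class all share one pattern of changing bonds between the same elements; in this step a carbon-carbon bond forms, a carbon-nitrogen bond forms, a carbon-nitrogen bond breaks and a carbon-oxygen triple bond becomes a double bond; the members are steps that start from two molecules, taken from a public data set and computed anew. The class takes in which changing bonds share an atom and leaves out all else in a structure; in size the members go up to 10 non-hydrogen atoms.

C1-C5 and N8-C1 have to form and N8-C5 has to break, all in the same step. C1 is the carbon of carbon monoxide, `[C-:1]#[O+:2]`, drawn with a formal negative charge, and O2 beside it carries the formal positive charge. The partner, `O=[CH:5][NH:8]O`, is a formamide with a hydroxy group on its nitrogen. Its C5 carries one hydrogen and a doubly bonded oxygen, and its N8 carries one hydrogen and the hydroxy oxygen. C5 and N8 are neighbours in this molecule, and the carbon of carbon monoxide has to end up between them. C1-O2 drops to a double bond. At the saddle point three of the four labelled atoms form a ring, and the other labelled atom lies outside it. In the product, `O=[CH:5][C:1](=[O:2])[NH:8]O`, C1 bears C5, N8 and a doubly bonded O2, and both formal charges are gone. C5 now bears C1 where it bore N8, and N8 bears C1 where it bore C5.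

Counted from the separated molecules: electronic energies, gas phase, geometries from B3LYP-D3(BJ)/def2-SVP throughout. Between B3LYP-D3(BJ)/def2-SVP and ωB97M-V/def2-TZVP this step's barrier moves by +7.4 kcal/mol: from 56.6 kcal/mol to 64.0 kcal/mol. For that change the class's median is +8.7 kcal/mol over 68 steps computed alike; eight of ten lie between +6.4 kcal/mol and +11.5 kcal/mol; this step lies inside that span. The barrier at ωB97M-V/def2-TZVP of a next step computed alike is estimated by its barrier at B3LYP-D3(BJ)/def2-SVP with the class's median added, give or take 2.8 kcal/mol: it held in eight of ten or more of these steps. For this step the sum of 56.6 kcal/mol and the median is 65.3 kcal/mol; the barrier at ωB97M-V/def2-TZVP is 64.0 kcal/mol, 1.3 kcal/mol away, within the allowance; without the median the distance is 7.4 kcal/mol. This step belongs to the 68 steps counted.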